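`O=[c:6]1[o:5][c:4](-c2ccc(-c3cccnc3)cc2)[n:8][s:3]1`

Bonds to track, by label: C4-O5, S3-C6, C4-N8 and C6-O5, in this reaction: `O=[c:6]1[o:5][c:4](-c2ccc(-c3cccnc3)cc2)[n:8][s:3]1>>O=[C:6]=[O:5].c1cncc(-c2ccc([C:4]#[N+:8][S-:3])cc2)c1`. As drawn, from left to right, this step is a loss of carbon dioxide from a 1,3,4-oxathiazol-2-one to a nitrile sulfide.

The reactant holds a five-membered ring of C6, O5, C4, N8 and S3, read round in that order. C6 is the carbonyl carbon: it carries an unlabelled exocyclic oxygen by a double bond and sits between the ring oxygen O5 and the ring sulfur S3. C4 sits between O5 and N8, has no hydrogen, and carries the ring's one carbon substituent, a benzene ring joined at its para position to the third position of a pyridine ring. N8 and S3 are joined to each other, and each has two ring neighbours and no other substituent. The pyridine nitrogen is unlabelled, and no bond of the two outer rings changes.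

Two bonds break: C4-O5 and S3-C6. The five-membered ring opens at both, and the fragment that leaves is C6 with its two oxygens, O5 and the carbonyl oxygen. The nitrogen-sulfur bond stays in place, and so does the bond from C4 to the benzene ring. No pair of atoms that starts apart ends up bonded.

Two molecules result. In carbon dioxide, C6-O5 is drawn as a double bond, and C6 bears two oxygens and nothing else. In the other molecule, C4-N8 is drawn as a triple bond, N8 bears a formal positive charge, and S3, now terminal, bears a formal negative charge.

Barriers from the reactant at its lowest located minimum, in electronic energy, in the gas phase, on geometries optimised at B3LYP-D3(BJ)/def2-SVP. At B3LYP/def2-SVP this step's barrier is 34.0 kcal/mol, at B3LYP-D3(BJ)/def2-SVP 33.9 kcal/mol: a move by -0.1 kcal/mol. The class's own record, 97 steps computed alike: a median move of -0.2 kcal/mol, eight of ten from -0.4 kcal/mol to -0.1 kcal/mol: this step lies at the upper edge of that span. The class's median move, -0.2 kcal/mol, is small: what counts on a next step of this class computed alike is the allowance: the barrier at B3LYP/def2-SVP with the median added came within 0.2 kcal/mol of the barrier at B3LYP-D3(BJ)/def2-SVP in eight of ten or more of these steps. Tried on this step: 33.8 kcal/mol expected, 33.9 kcal/mol found at B3LYP-D3(BJ)/def2-SVP: off by 0.1 kcal/mol, inside the allowance. B3LYP-D3(BJ)/def2-SVP puts this step's barrier too low: on the same geometries ωB97M-V/def2-TZVP gives 41.5 kcal/mol.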